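`C/[N:2]=[N+:6](\C)[N-:3]C(=O)C(F)F.FC(F)(F)[C:7]#[CH:5]`

Which bonds have to be made and broken when this azimine meets this alkyne, and how high is the barrier of the step?

N2-C7 and N3-C5 are the two bonds to make, in the reaction `C/[N:2]=[N+:6](\C)[N-:3]C(=O)C(F)F.FC(F)(F)[C:7]#[CH:5]>>C[N:2]1[N:6](C)[N:3](C(=O)C(F)F)[CH:5]=[C:7]1C(F)(F)F`, and neither side of it shows a bond that breaks outright. As drawn, from left to right, this step is a 1,3-dipolar cycloaddition of an azimine to an alkyne.

Let us take the two molecules one at a time. The azimine `C/[N:2]=[N+:6](\C)[N-:3]C(=O)C(F)F` is an open chain of three nitrogen atoms, N2, N6 and N3. N2 carries a methyl group and is joined by a double bond to N6. N6 carries the second methyl group and the formal positive charge. N3, at the other end of the chain, carries the formal negative charge and a difluoroacetyl group, attached through its carbonyl carbon. N6-N3 is drawn as a single bond on both sides of the reaction.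

The alkyne `FC(F)(F)[C:7]#[CH:5]` brings two reacting atoms, C7 and C5, joined by a triple bond. C7 carries the trifluoromethyl group, and C5 carries the terminal hydrogen.

Now pair the ends as drawn: N2, with its methyl group, meets C7, and N3, with its acyl group, meets C5. Then N2-N6 drops to a single bond, and C7-C5 drops to a double bond. The product `C[N:2]1[C:7](C(F)(F)F)=[CH:5][N:3](C(=O)C(F)F)[N:6]1C` is a five-membered ring of N2, N6, N3, C5 and C7, neutral as drawn, and its one ring double bond lies between C5 and C7.

Barriers from the complex of the two partners, in electronic energy, in the gas phase, on geometries optimised at B3LYP-D3(BJ)/def2-SVP. From the separated molecules this step's barrier at B3LYP-D3(BJ)/def2-SVP reads 0.7 kcal/mol; they first bind to a complex 11.7 kcal/mol below them, and from that complex the barriers here are counted. The depth of the complex is no sharp number here: in a double-zeta basis close partners borrow each other's basis functions, and that lowers both the complex and the transition state by a few kcal/mol against the separated molecules. The barrier of this step: 12.4 kcal/mol at B3LYP-D3(BJ)/def2-SVP; 14.9 kcal/mol at ωB97M-V/def2-TZVP; the move, +2.5 kcal/mol. In its class, 304 steps computed alike, the same change comes to +3.1 kcal/mol in the median and to between +1.9 kcal/mol and +4.6 kcal/mol in eight of ten: this step lies inside that span. The barrier at B3LYP-D3(BJ)/def2-SVP with the class's median added came within 1.5 kcal/mol of the barrier at ωB97M-V/def2-TZVP in eight of ten or more of these steps: allow for as much on a next step of the class. For this step too the sum came within the allowance: 15.5 kcal/mol, 0.6 kcal/mol from its barrier at ωB97M-V/def2-TZVP; with nothing added the two barriers lie 2.5 kcal/mol apart; this step is one of the 304 steps counted.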